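`C/[N+:2]([O-:7])=[CH:3]/C#N.N#C[C:4]#[C:6]C#N>>C[N:2]1[O:7][C:6](C#N)=[C:4](C#N)[C@H:3]1C#N`

`C/[CH:3]=[N+:2](/C)[O-:7].N#C[C:4]#[C:6]C#N>>C[C@H:3]1[N:2](C)[O:7][C:6](C#N)=[C:4]1C#N`

Each of the two reactions drawn here, read from left to right, is a 1,3-dipolar cycloaddition of a nitrone to an alkyne.

The cyano member and the methyl member share one alkyne, in which C4 and C6 are joined by a triple bond and each of these two carbons carries a cyano group. They also share the reacting unit of the nitrone: N2 is double-bonded to C3 and singly bonded to O7, with a positive formal charge on N2 and a negative one on O7. N2 carries a methyl group and C3 a hydrogen in both nitrones. In both reactions two bonds form, C3-C4 and O7-C6, and no bond breaks as drawn. C3-N2 drops to a single bond, and C4-C6 is drawn as a double bond in the product. The one group that is changed stands on C3: a cyano group in the cyano member, a methyl group in the methyl member. It therefore sits directly on a reacting atom, the nitrone end of the new C3-C4 bond. Each product is a neutral five-membered ring of N2, O7, C6, C4 and C3. The cyano groups on C4 and C6 stay in place on its carbon-carbon double bond, and C3 is now a saturated ring carbon bearing its hydrogen and the changed group.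

Each structure is the one optimised at B3LYP-D3(BJ)/def2-SVP, whatever the level of its energy; a barrier means, for both members, the height above the separated molecules; electronic energy and the gas phase apply to every barrier here; which barrier is the lower is said only for gaps over 1.0 kcal/mol. The cyano member comes to a barrier of 12.2 kcal/mol at M06-2X/def2-TZVP, the methyl member to one of 5.6 kcal/mol; the methyl member's is the lower by 6.6 kcal/mol. For the cyano member the barrier at ωB97M-V/def2-TZVP is 10.7 kcal/mol, for the methyl member it is 4.3 kcal/mol; the gap is 6.4 kcal/mol, and the lower barrier is the methyl member's. The change from M06-2X/def2-TZVP to ωB97M-V/def2-TZVP moves the cyano member's barrier by -1.5 kcal/mol and the methyl member's by -1.3 kcal/mol; taken as the methyl member's barrier less the cyano member's, the gap is -6.6 kcal/mol at M06-2X/def2-TZVP and -6.4 kcal/mol at ωB97M-V/def2-TZVP, a move of 0.2 kcal/mol. Taking the counted pairs of the class together, 292 pairs of 296 reactions, by size, the median move is 1.2 kcal/mol for a barrier and 0.2 kcal/mol for a gap, and eight gaps of ten move by 0.3 kcal/mol or less; counted over the 196 pairs whose gap is called at M06-2X/def2-TZVP: the same order at ωB97M-V/def2-TZVP in 182, the other order in none, too close to call in 14; this pair is one of those counted. Where a further pair of the class comes in, the estimate of the gap at ωB97M-V/def2-TZVP is the gap at M06-2X/def2-TZVP, to within 0.3 kcal/mol in eight cases of ten; the barriers themselves move at least twice as far: 1.2 kcal/mol in the median against 0.2 kcal/mol; none of these numbers says how accurate either level is. This pair's gap moves by 0.2 kcal/mol, within the allowance of 0.3 kcal/mol; the pair's order holds: the methyl member has the lower barrier at M06-2X/def2-TZVP and at ωB97M-V/def2-TZVP.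

How often such an estimate holds was counted on some computed cases of the class; for further cases it may hold less often.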